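`C[C:2](=[CH:6]/N)/[C:4](C)=[N:8]/N`

One bond has to be made in this step: C6-N8 forms, joining the carbon at one end of a chain of four atoms to the nitrogen at the other end. The other three bonds of that chain are redrawn. C2-C6 drops to a single bond, C4-C2 rises to a double bond, and C4-N8 drops to a single bond. No bond is broken outright. The reactant `C[C:2](=[CH:6]/N)/[C:4](C)=[N:8]/N` is an open chain in which C6 bears an amino group, C2 and C4 each bear a methyl group, and N8 bears a second amino group. In the product `C[C:2]1=[C:4](C)[N:8](N)[C@@H:6]1N` the same substituents stand on a ring of four members, and C6 has become a stereocentre with four single bonds. The whole change reads `C[C:2](=[CH:6]/N)/[C:4](C)=[N:8]/N>>C[C:2]1=[C:4](C)[N:8](N)[C@@H:6]1N`.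

At the saddle point the reacting atoms C2, C4, N8 and C6 form a ring of four atoms. This saddle point and the minima on both sides of it were optimised at B3LYP-D3(BJ)/def2-SVP in the gas phase; the two further levels enter as single points on those geometries. How high is the climb to such a ring closure? By how much does the answer differ when the energies are taken at another level? And where does the closed ring lie relative to the open chain?

A convention is needed for the energies: unless something else is named, an energy here is an electronic energy at B3LYP-D3(BJ)/def2-SVP in the gas phase, and a barrier is counted from the minimum at the reactant end of the path. The shifts are taken one level at a time. For this saddle point, going from B3LYP-D3(BJ)/def2-SVP to M06-2X/def2-TZVP//B3LYP-D3(BJ)/def2-SVP, in electronic energy in the gas phase, raises the barrier, counted from the minimum at the reactant end of the path, by 1.9 kcal/mol. For the remaining level, going from B3LYP-D3(BJ)/def2-SVP to ωB97M-V/def2-TZVP//B3LYP-D3(BJ)/def2-SVP, in electronic energy in the gas phase, moves the barrier, counted from the minimum at the reactant end of the path, by 0.2 kcal/mol, which counts as about the same.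

The barriers themselves are given in the same order of levels: on the geometries optimised at B3LYP-D3(BJ)/def2-SVP, the saddle point's and those of the minima on both sides, the barrier in electronic energy above the minimum at the reactant end of the path in the gas phase comes to 45.9 kcal/mol at B3LYP-D3(BJ)/def2-SVP, 47.9 kcal/mol at M06-2X/def2-TZVP and 46.2 kcal/mol at ωB97M-V/def2-TZVP.

The reaction energies are a separate matter, counted between the open chain and the closed ring. At the geometry's own level the calculation finds a reaction energy of 26.5 kcal/mol in electronic energy between the minima at the two ends of the path at B3LYP-D3(BJ)/def2-SVP in the gas phase. The first set of single points yields a reaction energy of 22.5 kcal/mol in electronic energy between the minima at the two ends of the path at M06-2X/def2-TZVP//B3LYP-D3(BJ)/def2-SVP in the gas phase. The second set yields a reaction energy of 21.1 kcal/mol in electronic energy between the minima at the two ends of the path at ωB97M-V/def2-TZVP//B3LYP-D3(BJ)/def2-SVP in the gas phase.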